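`C[C:2]([CH:7]=[CH2:5])=[CH2:9].C1CC1[CH:1]=[O:6]`

Six atoms make up the ring in which the bonds change: C5, C7, C2 and C9 from the diene `[CH2:5]=[CH:7][C:2](=[CH2:9])C`, and C1 and O6 from the aldehyde `[O:6]=[CH:1]C1CC1`. Two new bonds close that ring. C5-C1 forms between one methylene end of the diene and the aldehyde carbon, and C9-O6 forms between the other methylene end and the aldehyde oxygen. Inside the ring, C7-C2 rises to a double bond, and C5-C7, C2-C9 and C1-O6 each drop to a single bond. What comes out is `C[C:2]1=[CH:7][CH2:5][C@@H:1](C2CC2)[O:6][CH2:9]1`, with the cyclopropyl group on C1.

Now the one change I want to look at. The methyl group on C2 gets swapped for a trifluoromethyl group, which gives the diene `[CH2:5]=[CH:7][C:2](=[CH2:9])C(F)(F)F`. The aldehyde stays as it was. C2 is a ring atom, but it takes on no new partner of its own. It stands right beside C9, which picks up the bond to O6, and two atoms along from C5, which picks up the bond to C1.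

That leaves some plain questions. What does the swap do to the barrier? Does anything change at C9, the atom next to the group? Does C9-O6 come along differently from C5-C1? How evenly do the two new bonds keep pace? And where does the step end?

The barrier comes up for answer here. What follows is electronic energy at ωB97M-V/def2-TZVP on geometries from B3LYP-D3(BJ)/def2-SVP in the gas phase wherever nothing else is named, with each barrier counted from the separated molecules. Across the pair, from the methyl member to the trifluoromethyl member the barrier in electronic energy above the separated molecules at ωB97M-V/def2-TZVP//B3LYP-D3(BJ)/def2-SVP in the gas phase goes down by 3.8 kcal/mol, from 31.6 kcal/mol to 27.8 kcal/mol.

Next, the transition states. In each member the six reacting atoms form a ring, and the calculation has it exo in both. By bond order is meant the Wiberg bond order in the IAO basis, by charge the IAO charge, at B3LYP-D3(BJ)/def2-SVP. As for the position along the path, the transition state is central in both members.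

The diene carbon beside the varied group is C9, so that is where I look next. The methyl member has C9 with a charge of -0.13 e at the transition state of the methyl member, and the trifluoromethyl member has C9 with a charge of -0.11 e at the transition state of the trifluoromethyl member.

Then the two new bonds. For the swapped diene, C5-C1 and C9-O6 are about equally far along at the transition state of the trifluoromethyl member. Setting the pair side by side on the remaining reacting atoms and on overall progress, The two members are about the same in the mean share of their change in bond order that the two forming bonds have made, the charge on C5, the charge on C1 and the charge on O6, all at the transition state.

How evenly do the bonds change over the whole step? On that measure, the synchronicity at the transition state of the trifluoromethyl member, 0.99, is larger than that at the transition state of the methyl member, 0.92.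

Both members finish in the six-membered ring with its double bond between C7 and C2. For the end of the step, the reaction energy in electronic energy between the separate, relaxed molecules of the two sides at ωB97M-V/def2-TZVP//B3LYP-D3(BJ)/def2-SVP in the gas phase for the methyl member, -24.7 kcal/mol, is higher than that for the trifluoromethyl member, -26.9 kcal/mol.

How far does the effect on the barrier hang on the method? With the method of the geometries alone, the barrier in electronic energy above the separated molecules at B3LYP-D3(BJ)/def2-SVP in the gas phase for the methyl member, 26.3 kcal/mol, is higher than that for the trifluoromethyl member, 23.4 kcal/mol.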